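`O=[C:1]=[CH:8]Br.CCOC[CH:3]=[O:2]`

The bonds to be made are C8-C3 and C1-O2, and the double bonds that change are C8-C1 and C3-O2, all labelled in the reaction `O=[C:1]=[CH:8]Br.CCOC[CH:3]=[O:2]>>CCOC[C@H:3]1[C@H:8](Br)[C:1](=O)[O:2]1`. As drawn, from left to right, this step is a [2+2] cycloaddition of a ketene with a carbonyl compound to a beta-lactone.

On the left stand `O=[C:1]=[CH:8]Br`, which is bromoketene, and `CCOC[CH:3]=[O:2]`, which is ethoxyacetaldehyde. In the ketene, C1 is the central carbon of the two cumulated double bonds: it is doubly bonded to its own oxygen on one side and to C8 on the other, and it carries no hydrogen. C8 is the terminal carbon and bears one bromine and one hydrogen. In the aldehyde, C3 is the carbonyl carbon, doubly bonded to O2; beyond that it bears one hydrogen and a methylene group, and that methylene is joined to the ether oxygen of an ethoxy group. Four atoms react: C1 and C8 from the ketene, C3 and O2 from the aldehyde. The oxygen on C1, the ether oxygen and the ethyl chain are outside this set. C8-C3 forms between the terminal ketene carbon and the carbonyl carbon. C1-O2 forms between the central ketene carbon and the carbonyl oxygen. C8-C1 drops to a single bond, and C3-O2 drops to a single bond. No bond breaks in the step as drawn, and every atom of both molecules stays in the product. What is new in `CCOC[C@@H:3]1[O:2][C:1](=O)[C@H:8]1Br` is a four-membered ring of C1, C8, C3 and O2: C1 now bears the ring oxygen and its carbonyl oxygen, C8 is a ring carbon with bromine and hydrogen, and C3 is a ring carbon with hydrogen and the ethoxymethyl chain, with the configuration at C3 and C8 defined as drawn.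

Both barriers are electronic energies in the gas phase, counted from the separated molecules, on geometries from B3LYP-D3(BJ)/def2-SVP. 19.1 kcal/mol at M06-2X/def2-TZVP, 18.3 kcal/mol at ωB97M-V/def2-TZVP: this step's barrier moves by -0.8 kcal/mol between the two. Among the 357 steps of its class computed alike the median move is -0.9 kcal/mol; between -1.3 kcal/mol and 0.0 kcal/mol lie eight of ten: this step lies inside that span. The barrier at M06-2X/def2-TZVP with the class's median added came within 0.9 kcal/mol of the barrier at ωB97M-V/def2-TZVP in eight of ten or more of these steps: allow for as much on a next step of the class. This step's own sum, 18.2 kcal/mol, misses its barrier at ωB97M-V/def2-TZVP by 0.1 kcal/mol: within the allowance.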